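On `COC(=O)[C:6]#[N+:4][N-:1]C` a methyl ester group sits on C6 and a methyl group on N1, at the two ends of the three-atom chain C6, N4, N1. That chain carries a formal plus charge on N4 and a formal minus charge on N1, and C6-N4 is drawn as a triple bond. The other molecule, `C1COC([C:3]#[N:2])O1`, is a five-membered ring of two oxygens and three carbons, with a cyano group on the ring carbon that stands between the oxygens. In that cyano group C3 is the carbon joined to the ring and N2 is the bare nitrogen end, with N2-C3 drawn as a triple bond. Two bonds form and none breaks: C6-N2 forms between the ester end of the chain and the cyano nitrogen, and N1-C3 forms between the methyl end of the chain and the cyano carbon. The product `COC(=O)[c:6]1[n:4][n:1](C)[c:3](C2OCCO2)[n:2]1` has a new five-membered ring of three nitrogens and two carbons; neither triple bond remains, and the formal charges of the chain are gone. In it C6 bears the ester group, N1 the methyl group and C3 the ring with the two oxygens, while N4 and N2 carry no group.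

This reaction's class has a card (a summary in numbers, counted over reactions of one class), which rests on 55 reactions of our own computing; each is, as drawn, a 1,3-dipolar cycloaddition of a nitrile imine to a nitrile; these reactions all pair a nitrile imine with a nitrile whose cyano group stands on a saturated carbon or an aromatic ring, a cyanoformate ester, a carbamoyl cyanide, a sulfonyl cyanide, or an N,N-disubstituted cyanamide. All energies here are electronic, at ωB97M-V/def2-TZVP//B3LYP-D3(BJ)/def2-SVP in the gas phase, and a barrier is measured from the separated molecules. The card's median barrier is 5.7 kcal/mol, and eight of ten of its barriers lie between 2.1 kcal/mol and 8.5 kcal/mol. For a member left out, the estimate by the others' median lies 2.3 kcal/mol from its calculated barrier on the mean; it comes within two kcal/mol for 47% of the members. Made without this reaction, the estimate is 5.6 kcal/mol. Calculated, this reaction's barrier is 7.3 kcal/mol. This barrier lies inside the span in which eight of ten of the card's barriers lie. The estimate stands 1.7 kcal/mol too low, which is smaller than the 2.3 kcal/mol that the card errs by on the mean. At the saddle point, in eight of ten of the card's reactions C6-N2 measures between 1.96 Å and 2.38 Å; the card's estimate is 2.11 Å, the calculated length 2.19 Å; in eight of ten of the card's reactions N1-C3 measures between 2.14 Å and 2.70 Å; the card's estimate is 2.34 Å, the calculated length 2.27 Å. Of the two forming bonds, estimate and calculation have the same one as the longer: N1-C3.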